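`[RhH:3]<-1(<-[P](C(C)C)(C(C)C)C(C)C)(<-[C-:1]#[O+])(<-[C-]#[O+])<-[CH:4](Cn2nnc(CN3C(=O)c4c(C3=O)cccc4)c2)=[CH2:5]1`

The organic partner is a terminal alkene, C4-C5, held side-on by rhodium, Rh3; C4 carries a methylene that leads to a nitrogen of a triazole ring, and a further methylene on that ring leads to the nitrogen of a phthalimide. The step reads as follows.

`[RhH:3]<-1(<-[P](C(C)C)(C(C)C)C(C)C)(<-[C-:1]#[O+])(<-[C-]#[O+])<-[CH:4](Cn2nnc(CN3C(=O)c4c(C3=O)cccc4)c2)=[CH2:5]1>>[Rh:3](<-[C-:1]#[O+])(<-[P](C(C)C)(C(C)C)C(C)C)(<-[C-]#[O+])[C@@H:4]([CH3:5])Cn1nnc(c1)CN1C(=O)c2ccccc2C1=O`

Arrows mark atoms through which ligands lend electrons to the metal, and neighbouring carbons with arrows are held side-on as one unit. At the start Rh3 carries triisopropylphosphine and two carbon monoxide ligands, alongside the hydrogen H3 and the alkene. What happens here is a hydride shift from rhodium to the end carbon of a bound alkene. By the drawing, C5-H3 forms, and Rh3-H3 and Rh3-C5 break. This is a single step of the cycle, from a complex treated as formed. The alkene starts turned across the bond from Rh3 to H3 and must line up on the way. Both energies and geometries were taken from OrbMol v2, which is a neural network potential.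

The forecast was made blind, with the kind of step, the drawing and a short note on the start in hand and no number. It read the metal as a filled-shell trigonal bipyramid whose side-on alkene lay in the equatorial plane, out of line with the bond to the hydride, and it reckoned that the turn of the alkene and the small shifts of carbonyl and phosphine would count toward the barrier while costing little, leaving the hydride transfer as the main expense. Placing the metal on the substituted carbon C4 gave the branched, more crowded outcome, which it thought the large phosphine would penalise against the linear path. The electron-withdrawing triazolylmethyl group, it reasoned, made C4 a somewhat better metal-bound carbon and partly offset that crowding, so it settled on a modest barrier. It pictured the product as an unsaturated, roughly square-planar alkyl, perhaps with a weak agostic contact. The gain of a carbon-hydrogen bond and a metal-carbon sigma bond for the alkene pi bond and the metal-hydride bond favoured the product, but the lost coordination site and the branched crowding trimmed that gain to mild exothermicity. Such migrations, it held, have early, reactant-like saddle points, with the metal-hydride bond stretched only slightly and the new carbon-hydrogen contact still long.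

OrbMol v2 was fitted to ωB97M-V/def2-TZVPD; a small network trained at that level on like steps corrected the electronic energies. Zero-point energy is missing from the electronic energies, while a hydrogen moves in this step. Values are gas-phase electronic energy, measured from the starting minimum. The calculation locates a saddle point 16.6 kcal/mol above the start. The barrier is that of one starting conformer. The forecast of 13.0 kcal/mol for the barrier came out 3.6 kcal/mol too low. The second minimum sits 5.5 kcal/mol below the first. On the end minus the start the forecaster offered -4.0 kcal/mol, which is 1.5 kcal/mol too high.

Rh3-H3 moves from 1.56 Å at the outset to 1.62 Å at the top; the guess for Rh3-H3 at the transition state, 1.63 Å, proved 0.01 Å too long. C5-H3 is 1.60 Å at the top and 1.09 Å at the finish; for C5-H3 in the transition state the forecast stood at 1.75 Å, 0.15 Å too long. At the top Rh3-C5 reads 2.26 Å, and Rh3-C4 comes to 2.14 Å at the top. At the top the angle C4-Rh3-H3 comes to 77°, and at the top the angle Rh3-H3-C5 comes to 89°. The finished alkyl holds Rh3 through C4 alone, with C5 now a methyl group. At the outset C4-C5 is 1.39 Å, at the top 1.42 Å, at the finish 1.53 Å. At the outset Rh3-C1 is 1.92 Å, at the top 1.97 Å, at the finish 1.88 Å. Forms with the ligands rearranged were not computed.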